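Which bonds change in this reaction, and how high is its barrier? Let us take it slowly and begin with the drawing: `C/[N:7]=[C:3](\C)[O:8][c:1]1cccc(F)c1>>C[N:7]([C:3](C)=[O:8])[c:1]1cccc(F)c1`. As drawn, from left to right, this step is a Chapman rearrangement.

Start with the reactant and what stands at each reacting atom. C3 bears a methyl group, a double bond to N7 and a single bond to O8. N7 bears a methyl group of its own beside that double bond. O8 stands between C3 and C1 and has no other neighbour. C1 is a carbon of a six-membered benzene ring; the ring carbon meta to C1 bears a fluorine atom, and the other four ring carbons bear hydrogen. Read along the chain, the reacting atoms run C1, O8, C3, N7: C3 is the middle atom of a three-atom unit, with oxygen on one side and nitrogen on the other, and the ring stands on the oxygen end.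

Now go across the arrow, one bond at a time. The bond C1-O8 breaks, and the bond C1-N7 forms: the ring carbon C1 exchanges its oxygen partner for the nitrogen atom. In the same step, O8-C3 rises to a double bond and C3-N7 drops to a single bond. The fluorine atom and the two methyl groups stay on the atoms that bore them in the reactant. What is new in the product is an amide: N7 now bears the ring, its methyl group and C3, and C3 bears a double bond to O8.

In this class one molecule passes through the saddle point; level, geometries and harmonic frequencies: B3LYP-D3(BJ)/def2-SVP, gas phase; both barriers count from the reactant at its lowest located minimum. Vibrations keep half a quantum each even at absolute zero: the zero-point energy; its change on the way to the saddle point goes into the barrier. The barrier goes from 39.7 kcal/mol in electronic energy to 38.2 kcal/mol with zero-point energy: by -1.5 kcal/mol. 127 reactions of the class are counted: their median correction is -1.7 kcal/mol, and four of five run from -1.9 kcal/mol to -1.4 kcal/mol. A margin of 0.3 kcal/mol around the electronic barrier less 1.7 kcal/mol took in at least four in five of these reactions: keep it for a further reaction. Here: 38.0 kcal/mol with the median correction, 38.2 kcal/mol by the calculation: 0.2 kcal/mol apart, inside the margin.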